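How high is the barrier for `FC(F)[CH2:3][OH:5].COC(OC)[CH:2]=[O:1]>>FC(F)[CH:3]=[O:5].COC(OC)[CH2:2][OH:1]`, and what does its transition state look like?

That is a good question, and it helps to go slowly, so let us begin where the forecaster began. Seeing only the structures, the forecaster thought of one concerted passage with both hydrogens moving at once. Before we follow that thought, read the drawing with me, one side at a time. The step drawn here, read from left to right, is an uncatalysed transfer of two hydrogens from an alcohol to a carbonyl group. Partner A is `[OH:5][CH2:3]C(F)F`, which bears C3, H5, O5 and H3, and partner B is `COC([CH:2]=[O:1])OC`, which bears O1 and C2.

On partner A, C3 carries the difluoromethyl group and the oxygen O5, which bears H5, and H3 is one of the two hydrogens on C3. On partner B, C2 carries the dimethoxymethyl group and is double-bonded to O1. H3 has to leave C3 for C2, and H5 has to leave O5 for O1. So H3-C3 and O5-H5 break, H3-C2 and H5-O1 form, C3-O5 rises to a double bond and C2-O1 drops to a single bond.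

Now back to the forecaster's reasoning. The forecaster reasoned that H3 would travel as a hydride with no acid or metal to polarise the carbonyl group. It expected that to weigh on the barrier. It reasoned that the difluoromethyl group would make H3 a poorer hydride donor. The forecaster judged that the exchange would destabilise the product side, and it concluded that the step should be endergonic. It argued that an endergonic hydride transfer should put the transition state on the product side. The forecaster expected a late transition state with H3-C3 well stretched and H5-O1 nearly formed. It reasoned that the entropic cost of bringing two molecules together should push the free-energy barrier up further.

Now let us turn to the calculation and take the two moving hydrogens one at a time. H3 comes off C3 with H3-C3 at 1.11 Å at the reactant end of the path as the starting point, and the saddle point has H3-C3 at 1.33 Å at the transition state. The forecast of 1.42 Å for H3-C3 is 0.09 Å longer than the calculated value and counts as a hit. Across the gap, the saddle point also has H3-C2 at 1.35 Å, and the path closes with H3-C2 at 1.10 Å at the product end of the path. For H5, the bond to O5 runs from O5-H5 at 0.97 Å at the reactant end of the path to O5-H5 at 1.22 Å at the transition state. On the O1 side the path ends with H5-O1 at 0.97 Å at the product end of the path, and its saddle point has H5-O1 at 1.16 Å at the transition state. The forecast of 1.15 Å for H5-O1 is 0.01 Å shorter than the calculated value and counts as a hit.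

For the next question, charges are IAO charges and bond orders are Wiberg bond orders in the IAO basis, at B3LYP-D3(BJ)/def2-SVP. How far has each bond come at the saddle point? The bond order of H3-C3 at the transition state, 0.47, is larger than that of O5-H5, 0.41. The bond order of H3-C2 at the transition state, 0.45, and that of H5-O1, 0.46, are about the same. The two carbon-oxygen bonds show a C3-O5 bond order of 1.33 at the transition state and a C2-O1 bond order of 1.32. Bond by bond, H3-C3 stands at 49% of its change in bond order, and H5-O1 stands at 53% of its change in bond order. Set against the whole path, the four forming and breaking bonds have made 51% of their change in bond order on average, and the calculation reports a synchronicity of 0.97 at the transition state. Along the path the bonds change in one stage. The blind forecast that the transition state would be late does not hold: this is a central transition state.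

What happens to charge between the two molecules? Partner A has given up 0.18 e of charge at the transition state, and partner B has taken up 0.18 e of charge at the transition state. At C3, the path starts from -0.05 e on C3 at the reactant end of the path and reaches 0.10 e on C3 at the transition state. At C2, it starts from 0.25 e on C2 at the reactant end of the path and reaches 0.13 e on C2 at the transition state. Which way do the frontier orbitals point? The gap from the HOMO of partner B to the LUMO of partner A at B3LYP-D3(BJ)/def2-SVP, 8.4 eV, is larger than the gap from the HOMO of partner A to the LUMO of partner B at B3LYP-D3(BJ)/def2-SVP, 6.8 eV.

We have come to the energies, and energies are given in free energy (harmonic, 1 M) at ωB97M-V/def2-TZVP//B3LYP-D3(BJ)/def2-SVP in the gas phase and a barrier is counted from the separated molecules, unless something else is named. What does it cost to distort each partner into the transition state? The electronic distortion energy of partner B at B3LYP-D3(BJ)/def2-SVP in the gas phase, 15.9 kcal/mol, is smaller than that of partner A, 50.9 kcal/mol. The 50.9 kcal/mol of electronic energy to distort partner A, the 15.9 kcal/mol of electronic energy to distort partner B and the electronic interaction energy of -47.6 kcal/mol between them add up to the barrier of 19.2 kcal/mol in electronic energy above the separated molecules at B3LYP-D3(BJ)/def2-SVP in the gas phase. Between the two sides of the drawing stands a 2.9 kcal/mol reaction energy at ωB97M-V/def2-TZVP//B3LYP-D3(BJ)/def2-SVP in the gas phase, in free energy (harmonic, 1 M), between the separate, relaxed molecules of the two sides. The climb you asked about comes out as a barrier of 37.1 kcal/mol at ωB97M-V/def2-TZVP//B3LYP-D3(BJ)/def2-SVP in the gas phase, in free energy (harmonic, 1 M), above the separated molecules. The blind forecast of 37.0 kcal/mol for the barrier in free energy (harmonic, 1 M) above the separated molecules at ωB97M-V/def2-TZVP//B3LYP-D3(BJ)/def2-SVP in the gas phase lies 0.1 kcal/mol under the calculated value and counts as a hit.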